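The drawing `C=CO[C@@H:4]([CH:11]=[CH2:13])[O:2][c:7]1[cH:6][cH:1][cH:8][cH:10][cH:9]1>>C=CO/[CH:4]=[CH:11]/[CH2:13][C@H:6]1[C:7](=[O:2])[CH:9]=[CH:10][CH:8]=[CH:1]1` puts three groups on C4 beside its hydrogen: a vinyloxy group, a vinyl group ending in the methylene carbon C13, and the oxygen O2, which links C4 to C7 of a phenyl ring. C7 has two ring neighbours, C6 and C9, and each of them bears a hydrogen.

Which sigma bonds must change? The two sides of the drawing settle it. O2 is attached to C4 on the left and carries no bond to C4 on the right, while C13 stands on C6 on the right. So O2-C4 breaks and C6-C13 forms. The vinyloxy group stays on C4 on both sides.

What becomes of the three-carbon chain? C4-C11 rises to a double bond and C11-C13 drops to a single bond. The chain is now held by its methylene end, and the vinyloxy group sits on a doubly bonded carbon. C4 is a stereocentre in the reactant and no longer one in the product.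

What becomes of the phenyl ring? It remains a ring of six carbons and turns into a cyclohexadienone. C7-O2 rises to a double bond, which makes C7 a ketone carbon. C6 keeps its hydrogen, takes on the chain and is the stereocentre of the product. C6-C7, C7-C9, C6-C1 and C8-C10 drop to single bonds, and C1-C8 and C10-C9 rise to double bonds.

Where does all this happen at the saddle point? At the transition state, C4, C11, C13, C6, C7 and O2 form a ring of six atoms in a chair shape. C1-C8, C8-C10 and C10-C9 lie outside that ring, and they change in the same step.

How high is that saddle point, and how far does its height depend on the surroundings?

Energies are electronic, at B3LYP-D3(BJ)/def2-SVP; the barrier is counted from the minimum at the reactant end of the path; each number in a solvent rests on single points at the gas-phase geometries and is set against the gas phase; 0.5 kcal/mol or less counts as about the same. The step has a barrier of 28.6 kcal/mol in the gas phase. The conductor-like model lowers the barrier by 1.3 kcal/mol in acetonitrile and lowers it by 0.7 kcal/mol in toluene. SMD lowers the barrier by 0.9 kcal/mol in acetonitrile and lowers it by 0.5 kcal/mol in toluene: the second counts as about the same as in the gas phase. For each solvent the two continuum models, the conductor-like one and SMD, give barriers within 0.5 kcal/mol of each other.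

Charges are IAO charges. The labelled atoms are, as drawn, the ring carbons C1, C6, C7, C8, C9 and C10, the oxygen O2 and the chain carbons C4, C11 and C13; at them C6-C13 forms, O2-C4 breaks, C7-O2, C4-C11, C1-C8 and C10-C9 rise to double bonds, and C6-C7, C7-C9, C11-C13, C6-C1 and C8-C10 drop to single bonds. At the transition state the labelled atoms bear 0.13 e more charge, signs aside, than at the reactant end of the path. In every 100 steps computed alike whose labelled atoms bear over 0.10 e more charge, signs aside, at the transition state, acetonitrile in the conductor-like model lowers the barrier in 64, raises it in 16 and leaves it about the same in 20: this step belongs to the 64 with the lower barrier; in SMD acetonitrile lowers this step's barrier. On the same geometries the more reliable ωB97M-V/def2-TZVP gives this step a gas-phase barrier of 37.5 kcal/mol.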